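Look first at what sits on the reacting atoms. In the azide `CC(C)[N:6]=[N+:8]=[N-:9]` the nitrogen N6 carries an isopropyl group, N8 stands in the middle with a formal positive charge, and N9 is the terminal nitrogen with the formal negative charge. In the alkene `[CH2:5]=[CH:2]C(N)=O` the carbon C2 bears the primary amide group, and C5 is an unsubstituted methylene end. Which bonds must change? N6-C5 forms and N9-C2 forms. The product `CC(C)[N:6]1[CH2:5][C@@H:2](C(N)=O)[N:9]=[N:8]1` is a ring of three nitrogens and two carbons, with the amide group on the carbon next to N9.

What would you say about the energies from the drawings alone? A forecaster who saw only the structures reasoned that the amide group lowers the empty orbital of the alkene. It thought that the filled orbital of the azide would interact with that empty orbital above all. The forecaster judged the amide a weaker acceptor than an ester or a nitrile group, so it expected only limited help for the climb. It also expected the barrier to be like that of other acrylamide-type additions of alkyl azides. For the reaction energy, the forecaster argued that two new sigma bonds would replace one alkene pi bond and one weak azide pi bond, and it expected heat to be released.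

Before any value, you need a convention: barriers are counted from the separated molecules; unless something else is named they are given in electronic energy, in the gas phase, at ωB97M-V/def2-TZVP//B3LYP-D3(BJ)/def2-SVP. In that convention the saddle point has a barrier in electronic energy above the separated molecules at ωB97M-V/def2-TZVP//B3LYP-D3(BJ)/def2-SVP in the gas phase that comes to 13.4 kcal/mol. On the height of the climb, the blind forecast of 19.0 kcal/mol for the barrier in electronic energy above the separated molecules at ωB97M-V/def2-TZVP//B3LYP-D3(BJ)/def2-SVP in the gas phase lies 5.6 kcal/mol over the calculated value. Across the whole step the calculation finds a -32.6 kcal/mol reaction energy in electronic energy between the separate, relaxed molecules of the two sides at ωB97M-V/def2-TZVP//B3LYP-D3(BJ)/def2-SVP in the gas phase. The blind forecast of -34.0 kcal/mol for the reaction energy in electronic energy between the separate, relaxed molecules of the two sides at ωB97M-V/def2-TZVP//B3LYP-D3(BJ)/def2-SVP in the gas phase lies 1.4 kcal/mol under the calculated value and counts as a hit.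

How does the same saddle point read at other levels? Here they stand side by side: with the saddle point and the minima on both sides kept as optimised at B3LYP-D3(BJ)/def2-SVP, the barrier in electronic energy above the separated molecules in the gas phase comes to 7.3 kcal/mol at B3LYP-D3(BJ)/def2-SVP, 15.2 kcal/mol at M06-2X/def2-TZVP, 10.7 kcal/mol at ωB97X-D/def2-SVP, 15.5 kcal/mol at ωB97X-D/def2-TZVP and 13.4 kcal/mol at ωB97M-V/def2-TZVP. Take the shifts against the geometry's own level one at a time. To begin, going from B3LYP-D3(BJ)/def2-SVP to ωB97X-D/def2-SVP//B3LYP-D3(BJ)/def2-SVP, in electronic energy in the gas phase, raises the barrier, counted from the separated molecules, by 3.5 kcal/mol. Next, going from B3LYP-D3(BJ)/def2-SVP to M06-2X/def2-TZVP//B3LYP-D3(BJ)/def2-SVP, in electronic energy in the gas phase, raises the barrier, counted from the separated molecules, by 8.0 kcal/mol. Likewise, going from B3LYP-D3(BJ)/def2-SVP to ωB97X-D/def2-TZVP//B3LYP-D3(BJ)/def2-SVP, in electronic energy in the gas phase, raises the barrier, counted from the separated molecules, by 8.3 kcal/mol.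

What does a surrounding medium do? For toluene, going from the gas phase to the SMD (solvation model based on density) continuum model of toluene at B3LYP-D3(BJ)/def2-SVP, in electronic energy, moves the barrier, counted from the separated molecules, by 0.6 kcal/mol, which counts as about the same. With the other model of that medium, going from the gas phase to a conductor-like polarizable continuum model of toluene at B3LYP-D3(BJ)/def2-SVP, in electronic energy, raises the barrier, counted from the separated molecules, by 1.7 kcal/mol. For acetonitrile, going from the gas phase to the SMD (solvation model based on density) continuum model of acetonitrile at B3LYP-D3(BJ)/def2-SVP, in electronic energy, raises the barrier, counted from the separated molecules, by 2.0 kcal/mol. And finally, going from the gas phase to a conductor-like polarizable continuum model of acetonitrile at B3LYP-D3(BJ)/def2-SVP, in electronic energy, raises the barrier, counted from the separated molecules, by 3.2 kcal/mol.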